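What can be read off the structures before any energy is known? In `COC(OC)[C:4]([O:8][CH2:3][CH:2]=[CH2:7])=[CH2:1]` the carbon C4 carries three things: the methylene end C1 by a double bond, the ether oxygen O8, and a carbon bearing two methoxy groups. O8 is joined to C3, and C3 to the vinyl pair C2 and C7. In `COC(OC)[C:4](=[O:8])[CH2:1][CH2:7][CH:2]=[CH2:3]` C1-C7 is a new bond and O8-C3 is lost. C4-O8 rises to a double bond and C3-C2 rises to a double bond. C1-C4 drops to a single bond and C2-C7 drops to a single bond. At the transition state the reacting atoms form a ring of six atoms, and its shape is boat.

What would one say without a computer? The forecaster reasoned that a carbonyl group is gained at the cost of a weaker double bond, so the step should release energy. It thought that the group with the two methoxy units would hardly shift that value. For the barrier, the forecaster reasoned from the unsubstituted ether in a chair arrangement and expected the boat to cost extra. It judged that the substituent on C4 might add a little through close contacts, and that its oxygen lone pairs could give some of that back.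

Which barrier is meant has to be fixed before any value counts: the level is ωB97M-V/def2-TZVP//B3LYP-D3(BJ)/def2-SVP in the gas phase and the energies are given in electronic energy, unless something else is named; a barrier is counted from the reactant at its lowest located minimum. With that settled, the calculation finds a 34.6 kcal/mol barrier in electronic energy above the reactant at its lowest located minimum at ωB97M-V/def2-TZVP//B3LYP-D3(BJ)/def2-SVP in the gas phase. On the height of the saddle point, the blind forecast of 35.0 kcal/mol for the barrier in electronic energy above the reactant at its lowest located minimum at ωB97M-V/def2-TZVP//B3LYP-D3(BJ)/def2-SVP in the gas phase was 0.4 kcal/mol too high, which counts as a hit. How far does the number depend on the level alone? Here on the geometries optimised at B3LYP-D3(BJ)/def2-SVP, the saddle point's and those of the minima on both sides, the barrier in electronic energy above the reactant at its lowest located minimum in the gas phase comes to 28.8 kcal/mol at B3LYP-D3(BJ)/def2-SVP, 36.0 kcal/mol at M06-2X/def2-TZVP, 34.5 kcal/mol at ωB97X-D/def2-TZVP and 34.6 kcal/mol at ωB97M-V/def2-TZVP. Set against the geometry's own level, going from B3LYP-D3(BJ)/def2-SVP to M06-2X/def2-TZVP//B3LYP-D3(BJ)/def2-SVP, in electronic energy in the gas phase, raises the barrier, counted from the reactant at its lowest located minimum, by 7.2 kcal/mol. Likewise, going from B3LYP-D3(BJ)/def2-SVP to ωB97X-D/def2-TZVP//B3LYP-D3(BJ)/def2-SVP, in electronic energy in the gas phase, raises the barrier, counted from the reactant at its lowest located minimum, by 5.7 kcal/mol. What remains is the energy between the two sides, which is a reaction energy in electronic energy between the separate, relaxed molecules of the two sides at ωB97M-V/def2-TZVP//B3LYP-D3(BJ)/def2-SVP in the gas phase that comes to -19.8 kcal/mol. The blind forecast of -19.0 kcal/mol for the reaction energy in electronic energy between the separate, relaxed molecules of the two sides at ωB97M-V/def2-TZVP//B3LYP-D3(BJ)/def2-SVP in the gas phase was 0.8 kcal/mol too high, which counts as a hit.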